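`C[N+:6]([C-:7](c1ccccc1F)[CH:1]=[CH2:2])=[CH2:3]>>C[N:6]1[C:7](c2ccccc2F)=[CH:1][CH2:2][CH2:3]1`

`C[N+:6]([C-:7](c1cc(F)cc(F)c1)[CH:1]=[CH2:2])=[CH2:3]>>C[N:6]1[C:7](c2cc(F)cc(F)c2)=[CH:1][CH2:2][CH2:3]1`

As drawn, from left to right, either reaction is a 1,5-electrocyclisation of a C-vinyl azomethine ylide.

In the 2-fluorophenyl member and the 3,5-difluorophenyl member alike, the same open chain of atoms reacts: C3, N6, C7, C1 and C2. In each reactant, N6 carries a methyl group and a formal positive charge and is double-bonded to the methylene carbon C3. Its neighbour C7 carries a formal negative charge, an aryl ring and a vinyl group made up of C1 and C2. One new bond forms, C3-C2, between the two terminal carbons of the chain, and as drawn none breaks. In the same step N6-C3 drops to a single bond, C1-C2 drops to a single bond, and C7-C1 rises to a double bond.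

The one group that changes is the aryl ring on C7. The 2-fluorophenyl member has one fluorine, on a ring carbon adjacent to the carbon bound to C7; the 3,5-difluorophenyl member has two, on the two meta carbons. C7 is an end of C7-C1 and stands next to C1 and N6, the neighbours of the two atoms of C3-C2.

Each product is a neutral five-membered ring with one nitrogen and one carbon-carbon double bond. Its ring atoms are N6, C7, C1, C2 and C3, with the methyl group on N6 and the aryl ring on C7.

The energies at both levels rest on the geometries optimised at B3LYP-D3(BJ)/def2-SVP; the numbers compared are electronic energies in the gas phase; no lower barrier is named where the two lie within 1.0 kcal/mol; the two barriers have one kind of zero: the reactant at its lowest located minimum. At B3LYP/def2-SVP the calculation gives 11.9 kcal/mol for the 2-fluorophenyl member and 10.7 kcal/mol for the 3,5-difluorophenyl member; the 3,5-difluorophenyl member's is the lower by 1.2 kcal/mol. At B3LYP-D3(BJ)/def2-SVP one finds a barrier of 12.0 kcal/mol for the 2-fluorophenyl member and of 10.7 kcal/mol for the 3,5-difluorophenyl member; between the two lies a gap of 1.3 kcal/mol, the 3,5-difluorophenyl member being the lower. Set against B3LYP/def2-SVP, B3LYP-D3(BJ)/def2-SVP moves the 2-fluorophenyl member's barrier by +0.1 kcal/mol and the 3,5-difluorophenyl member's by 0.0 kcal/mol; taken as the 3,5-difluorophenyl member's barrier less the 2-fluorophenyl member's, the gap is -1.2 kcal/mol at B3LYP/def2-SVP and -1.3 kcal/mol at B3LYP-D3(BJ)/def2-SVP, a move of 0.1 kcal/mol. Among 123 counted pairs that 79 reactions of the class form, by size, the median move is 0.2 kcal/mol for a barrier and 0.1 kcal/mol for a gap, and eight gaps of ten move by 0.6 kcal/mol or less; among the 65 pairs with a called gap at B3LYP/def2-SVP the order is the same at B3LYP-D3(BJ)/def2-SVP for 59, the other way round for none and too close to call for 6; the count holds this pair too. For a further pair of this class, carry the gap over from B3LYP/def2-SVP to B3LYP-D3(BJ)/def2-SVP unchanged and allow 0.6 kcal/mol, which covers eight cases of ten; a barrier by itself moves by 0.2 kcal/mol in the median, at least twice as far as a gap (0.1 kcal/mol); none of these numbers says how accurate either level is. With 0.1 kcal/mol, the move of this pair's gap lies within the 0.6 kcal/mol that eight of ten keep; the pair's order holds: the 3,5-difluorophenyl member has the lower barrier at B3LYP/def2-SVP and at B3LYP-D3(BJ)/def2-SVP.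

How often such an estimate holds was counted on some computed cases of the class; for further cases it may hold less often.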